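The forecaster could see the structures and the bonds that change, and it could see no number of the calculation. The reaction in front of it was drawn as `[CH3:7][OH:6].COC(=O)CC[C:1](C)=[O:5]>>[CH2:7]=[O:6].COC(=O)CC[C@@H:1](C)[OH:5]`.

The step drawn here, read from left to right, is an uncatalysed transfer of two hydrogens from an alcohol to a carbonyl group.

Partner A is `[CH3:7][OH:6]`, which bears H6, O6, C7 and H7, and partner B is `COC(=O)CC[C:1](C)=[O:5]`, which bears C1 and O5. C1 carries a methyl group and a chain that ends in the ester group, and C7 carries nothing but hydrogens besides O6. Four bonds to hydrogen are at stake: H7-C7 and O6-H6 break, while H7-C1 and H6-O5 form. Along with them, C7-O6 rises to a double bond, and C1-O5 drops to a single bond.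

What would the climb depend on? The forecaster reasoned that no acid, base or metal would be there to polarise the carbonyl group. The forecaster argued that nothing would make the hydrogen on C7 more available either. The forecaster thought that two strong bonds to hydrogen would have to stretch at once in one cyclic arrangement. The forecaster concluded that this double stretching should set the height of the barrier.

How would the transition state look? The forecaster judged the carbon-hydrogen bond to be the harder one to break. The forecaster expected H7 to sit roughly midway between C7 and C1. The forecaster inferred one length for H7-C7 and another for O6-H6 from that picture. The transition state as a whole would be central, the forecaster concluded.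

Now for the calculation. By bond order is meant the Wiberg bond order in the IAO basis, by charge the IAO charge, at B3LYP-D3(BJ)/def2-SVP.

The first question is the carbon-hydrogen bond that has to break. The path opens with an H7-C7 distance of 1.11 Å at the reactant end of the path. The saddle point of the calculation has an H7-C7 distance of 1.34 Å at the transition state, and the forecast of 1.38 Å for H7-C7 proved 0.04 Å too long, which counts as a hit.

Next comes the oxygen-hydrogen bond on partner A. Its hydroxyl group enters the path with an O6-H6 distance of 0.97 Å at the reactant end of the path. The optimised structure has an O6-H6 distance of 1.24 Å at the transition state. The forecast of 1.20 Å for O6-H6 proved 0.04 Å too short, which counts as a hit.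

What of the two bonds that are being made? The path closes with an H7-C1 distance of 1.11 Å at the product end of the path and an H6-O5 distance of 0.97 Å. The saddle point shows an H7-C1 distance of 1.35 Å at the transition state and an H6-O5 distance of 1.15 Å.

Lengths alone leave open how much of each bond exists at that point, and bond orders speak to that. The bond order of H7-C1 at the transition state, 0.45, and that of H6-O5, 0.48, are about the same, and the bond order of O6-H6 at the transition state, 0.39, is smaller than that of H7-C7, 0.48. The two carbon-oxygen bonds show C7-O6 with a bond order of 1.34 at the transition state and C1-O5 with a bond order of 1.26.

How far along is the whole change? On average the four forming and breaking bonds stand at 53% of their change in bond order, and the calculation adds a synchronicity of 0.95 at the transition state. At the transition state, H6-O5 and O6-H6 are about equally far along, and H7-C7 and H7-C1 are about equally far along at the transition state. The blind forecast that the transition state would be central holds: the saddle point is central.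

What moves at the saddle point, and does anything stop on the way? The structure carries a single imaginary frequency of 1467i cm-1. O6-H6 makes up 30% of the stretching of the four forming and breaking bonds in the imaginary mode, and H6-O5 makes up 27% of the stretching of the four forming and breaking bonds in the imaginary mode. The path has a single stage.

Does charge pass between the two molecules? Partner A has given up 0.19 e of charge at the transition state, and partner B has taken up 0.19 e of charge at the transition state.

What remains is the price of reaching this structure, beginning with the cost of deforming each molecule. The setting, unless another is named: electronic energy, ωB97X-D/def2-SVP//B3LYP-D3(BJ)/def2-SVP, the gas phase, with a barrier measured from the separated molecules.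

The electronic distortion energy of partner B at B3LYP-D3(BJ)/def2-SVP in the gas phase, 19.9 kcal/mol, is smaller than that of partner A, 53.0 kcal/mol. The deformation is then paid back in part by the contact of the two partners. The 53.0 kcal/mol of electronic energy to distort partner A, the 19.9 kcal/mol of electronic energy to distort partner B and the electronic interaction energy of -51.2 kcal/mol between them add up to the barrier of 21.7 kcal/mol in electronic energy above the separated molecules at B3LYP-D3(BJ)/def2-SVP in the gas phase.

The climb in the home setting comes out as a 26.0 kcal/mol barrier at ωB97X-D/def2-SVP//B3LYP-D3(BJ)/def2-SVP in the gas phase, in electronic energy, above the separated molecules. The blind forecast of 43.0 kcal/mol for the barrier in electronic energy above the separated molecules at ωB97X-D/def2-SVP//B3LYP-D3(BJ)/def2-SVP in the gas phase proved 17.0 kcal/mol too high.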